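`COC(=O)[N-:5]/[N+:6](C)=[N:2]/C.c1coc([C:8]#[CH:4])c1>>COC(=O)[N:5]1[N:6](C)[N:2](C)[C:8](c2ccco2)=[CH:4]1`

`C/[N:2]=[N+:6](\C)[N-:5]C(=O)C(F)(F)F.c1coc([C:8]#[CH:4])c1>>C[N:2]1[N:6](C)[N:5](C(=O)C(F)(F)F)[CH:4]=[C:8]1c1ccco1`

Taken from left to right as drawn, each of the two reactions is a 1,3-dipolar cycloaddition of an azimine to an alkyne.

Swap one group on N5 and one reaction becomes the other: the methoxycarbonyl member carries a methoxycarbonyl group there, the trifluoroacetyl member a trifluoroacetyl group. On the left-hand side of each member stand two molecules. One is the azimine, a chain of three nitrogens, N2, N6 and N5, with a methyl group on N2 and another on N6, a double bond N2-N6, a positive charge on N6 and a negative charge on N5. The other, the same molecule in both members, is a terminal alkyne: C8 carries the furan ring, C4 carries a hydrogen, and a triple bond joins them. On the right-hand side stands one molecule, with a five-membered ring of N5, N6, N2, C8 and C4. Two bonds are new there: N2-C8 and N5-C4. No bond is gone outright. N2-N6 drops to a single bond, C8-C4 is now a double bond, and the charges on N6 and N5 are gone. The changed group is bonded straight to N5 through its carbonyl carbon, on both sides of the arrow. N5 is one of the atoms whose bonds change: on the left it ends the nitrogen chain, on the right it is a ring atom bonded to C4. The part that differs between the two groups sits on the carbonyl carbon, next to N5: a methoxy group in the methoxycarbonyl member, a trifluoromethyl group in the trifluoroacetyl member.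

Either member's reaction energy is a difference between the separate, relaxed molecules of the two sides: right-hand side less left-hand side; reaction energies are ranked with their signs, the more negative being the lower, and not ranked at 1.0 kcal/mol or less apart; structures are not part of the comparison: reactants and products are those optimised at B3LYP-D3(BJ)/def2-SVP for both levels; the four reaction energies are electronic energies, computed for the gas phase. For the reaction energy at M06-2X/def2-TZVP the calculation returns -63.8 kcal/mol for the methoxycarbonyl member and -60.6 kcal/mol for the trifluoroacetyl member: the methoxycarbonyl member is lower in reaction energy by 3.2 kcal/mol. At ωB97M-V/def2-TZVP the reaction energy of the methoxycarbonyl member is -65.3 kcal/mol and that of the trifluoroacetyl member -63.3 kcal/mol; the methoxycarbonyl member's reaction energy is the lower of the two, by 2.0 kcal/mol. Subtracting the methoxycarbonyl member's reaction energy from the trifluoroacetyl member's gives the energy of a formal exchange: the trifluoroacetyl member's reaction forwards, the methoxycarbonyl member's backwards. As the level changes, the methoxycarbonyl member's reaction energy shifts by -1.5 kcal/mol, the trifluoroacetyl member's by -2.7 kcal/mol; the difference between the two changes by 1.2 kcal/mol, from +3.2 kcal/mol to +2.0 kcal/mol. The count for this class covers 590 pairs built from 390 reactions: a pair's difference changes by a median of 0.3 kcal/mol, against 2.8 kcal/mol for a reaction energy alone, both as sizes; in eight pairs out of ten the change is 0.7 kcal/mol or less; a lower member can be named at M06-2X/def2-TZVP in 488 pairs: at ωB97M-V/def2-TZVP the same member is lower in 459, the other in none, and the call is too close in 29; this pair was itself counted for the class. For a pair of the class that was not counted, take the difference at ωB97M-V/def2-TZVP to be its value at M06-2X/def2-TZVP: within 0.7 kcal/mol of that value eight times out of ten; the lower member stays the lower in 459 of 488 pairs that can be ranked; one reaction energy alone shifts by 2.8 kcal/mol in the median, at least double the 0.3 kcal/mol of a difference; the counts compare one setting with the other and give no verdict on either level. For this pair the rule is off by 1.2 kcal/mol, a miss outside the 0.7 kcal/mol that covers eight pairs in ten; the ranking is the same both times: the methoxycarbonyl member lies lower at M06-2X/def2-TZVP and at ωB97M-V/def2-TZVP.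

How often such an estimate holds was counted on some computed cases of the class; for further cases it may hold less often.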